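`C[C:1](C)=[O+:7][O-:5].Fc1cccc(C[OH:3])c1>>C[C:1](C)([O:7][OH:5])[O:3]Cc1cccc(F)c1`

`C[C:1](C)=[O+:7][O-:5].COCC[OH:3]>>COCC[O:3][C:1](C)(C)[O:7][OH:5]`

One class holds both reactions shown: taken from left to right as drawn, either one is an addition of the O-H bond of a single water or alcohol molecule across a carbonyl oxide, computed in the gas phase.

The single change between the two structures lies in the alcohol: the 3-fluorophenyl member carries a 3-fluorophenyl group where the methoxymethyl member carries a methoxymethyl group. On the left-hand side of each reaction stand two separate molecules, the carbonyl oxide and the alcohol. In the carbonyl oxide, C1 bears two methyl groups and a double bond to O7; O7 is formally positive and is joined to O5, which is formally negative. The alcohol holds the O3-H3 bond. On the right-hand side of each reaction stands one molecule, in which C1 bears O3 and O7, and O5 bears the former H3. Two bonds are new on that side, C1-O3 and O5-H3. The O3-H3 bond is gone, and C1-O7 drops to a single bond. Neither O7 nor O5 carries a formal charge on the right-hand side. On both sides the changed group is bonded to a methylene carbon, and that methylene carbon is bonded to O3. The group itself therefore stands one atom removed from O3, with the methylene carbon between them.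

The four reaction energies are computed at B3LYP-D3(BJ)/def2-SVP for the gas phase; a difference of 1.0 kcal/mol or less is too close to call; above that, the lower reaction energy is the more negative or less positive one; one definition serves both members: right-hand side less left-hand side, taken between the separate, relaxed molecules of the two sides; reactants and products keep the structures optimised at B3LYP-D3(BJ)/def2-SVP, where their harmonic frequencies are computed as well; each free energy is that of ideal gases at 1 atm and 298.15 K; where two molecules become one, the free motion of two is traded for vibration in one, and the entropy so lost puts the reaction energy in free energy above the electronic one.

In electronic energy, -44.0 kcal/mol is computed as the reaction energy of the 3-fluorophenyl member, -47.5 kcal/mol as that of the methoxymethyl member, so that the methoxymethyl member lies 3.5 kcal/mol lower.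

Taken in free energy, the reaction energy is -28.6 kcal/mol in the 3-fluorophenyl member's case and -30.8 kcal/mol in the methoxymethyl member's; the methoxymethyl member's reaction energy is the lower of the two, by 2.2 kcal/mol.

On paper, the methoxymethyl member's reaction forwards and the 3-fluorophenyl member's backwards add up to an exchange, whose energy is the methoxymethyl member's reaction energy less the 3-fluorophenyl member's.

As the kind of energy changes, the 3-fluorophenyl member's reaction energy shifts by +15.4 kcal/mol, the methoxymethyl member's by +16.7 kcal/mol; the difference was -3.5 kcal/mol and becomes -2.2 kcal/mol: a change of 1.3 kcal/mol.

In this class, where 132 pairs of 95 reactions are counted, the median shift of a reaction energy is 15.4 kcal/mol in size, the median change of a difference 0.7 kcal/mol; eight in ten differences change by 1.6 kcal/mol or less; ranking is possible in electronic energy for 87 pairs: in free energy the ranking comes out the same in 79, opposite in 1, too close to call in 7; this pair was itself counted.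

If a further pair from the class is to be judged, the difference in electronic energy is kept as the estimate in free energy, with 1.6 kcal/mol either way covering eight cases out of ten; of the 87 ranked pairs the ranking survives in 79; for a single reaction energy the median shift is 15.4 kcal/mol, two times the difference's 0.7 kcal/mol or more; the 1.6 kcal/mol reflects how the differences scatter, not how accurate the harmonic treatment is.

This pair's own difference changes by 1.3 kcal/mol between the two settings, within the rule's 1.6 kcal/mol; the ranking is the same both times: the methoxymethyl member lies lower in electronic energy and in free energy.

How often such an estimate holds was counted on some computed cases of the class; for further cases it may hold less often.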